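The forecaster thought first of a hydrogen shift inside one molecule. In `c1c[cH:1]c([NH2:6])[nH]1` the ring carbon C1 carries H1, and the neighbouring ring carbon carries the amino nitrogen N6. On the way to `C1=[C:1]=C([NH3+:6])N[CH-]1` the bond C1-H1 breaks and the bond N6-H1 forms. The hydrogen bridges C1 and N6 while the carbon between them closes the loop, so the reacting atoms make a ring of four.

What would such a ring do to the hydrogen? The forecaster pictured a sharply bent bridge between carbon and nitrogen. It reasoned that this geometry should stretch both distances beyond those of a linear transfer.

What would the product cost? As drawn, it carries an ammonium group and a carbanion in a ring that has given up its pyrrole pattern of bonds. The forecaster reasoned that separating charge without any medium around it should be very costly. It argued, mistakenly, that nothing on the ring would steady the carbanion beyond spreading it into the ring; the ammonium group does steady it, and despite the drawing the lone pair lies on C1 in the ring plane, outside the π system.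

Where on the path would the saddle point lie? The forecaster expected a transition state like the product, with the hydrogen already mostly handed to nitrogen. The carbon-hydrogen bond should then be clearly stretched, and the forecaster expected the new nitrogen-hydrogen bond to be only moderately above its normal length.

How high would the barrier be? The forecaster expected it to stand above any ordinary proton transfer, in the range of a formal hydrogen shift through a four-membered ring.

Now the geometry. The hydrogen sets out with C1-H1 at 1.09 Å at the reactant end of the path. At the saddle point the calculation gives lengths of 1.20 Å for N6-H1 and 1.72 Å for C1-H1 at the transition state. The new bond ends with N6-H1 at 1.04 Å at the product end of the path.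

How far have the two bonds changed at that point? For this question the bond orders are of Wiberg's kind, in the IAO basis and the charges are IAO charges, at B3LYP-D3(BJ)/def2-SVP. The calculation gives a bond order of 0.55 for N6-H1 at the transition state and a bond order of 0.32 for C1-H1. Counted as progress, on average the two forming and breaking bonds stand at 70% of their change in bond order. On the sequence, along the path C1-H1 and N6-H1 change together, and the path runs in one stage.

Where does the charge go? The carbon begins with a charge of -0.21 e on C1 at the reactant end of the path and the nitrogen with a charge of -0.53 e on N6. At the saddle point the calculation finds a charge of -0.43 e on C1 at the transition state and a charge of -0.36 e on N6, with a charge of 0.27 e on H1.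

How high is the climb? For the energies, the level is M06-2X/def2-TZVP//B3LYP-D3(BJ)/def2-SVP in the gas phase and the energies are given in electronic energy, unless something else is named; a barrier is counted from the minimum at the reactant end of the path. The calculation gives an 89.4 kcal/mol barrier in electronic energy above the minimum at the reactant end of the path at M06-2X/def2-TZVP//B3LYP-D3(BJ)/def2-SVP in the gas phase. For the step as a whole it gives a reaction energy of 83.5 kcal/mol in electronic energy between the minima at the two ends of the path at M06-2X/def2-TZVP//B3LYP-D3(BJ)/def2-SVP in the gas phase.

The guesses can now be taken one at a time. On the position of the saddle point: the blind forecast that the transition state would be late holds: this is a late transition state.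

On the new bond to nitrogen: the blind forecast of 1.28 Å for N6-H1 at the transition state came out 0.08 Å too long, which counts as a hit.

On the bond that the carbon gives up: the forecast of 1.42 Å for C1-H1 came out 0.30 Å too short.

On the height: the blind forecast of 72.0 kcal/mol for the barrier in electronic energy above the minimum at the reactant end of the path at M06-2X/def2-TZVP//B3LYP-D3(BJ)/def2-SVP in the gas phase came out 17.4 kcal/mol too low.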